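`CC(=O)O[C:5]1=[CH:9][CH:10]=[C:6](C)[CH2:3][S:1](=O)(=O)[CH2:7]1`

C3-S1 and C7-S1 are the two bonds to account for in `CC(=O)O[C:5]1=[CH:9][CH:10]=[C:6](C)[CH2:3][S:1](=O)(=O)[CH2:7]1>>CC(=O)O[C:5](/[CH:9]=[CH:10]\[C:6](C)=[CH2:3])=[CH2:7].O=[S:1]=O`. As drawn, from left to right, this step is a cheletropic loss of sulfur dioxide from a 2,7-dihydrothiepine 1,1-dioxide to a hexa-1,3,5-triene whose middle double bond is cis along the chain.

The reactant, `CC(=O)O[C:5]1=[CH:9][CH:10]=[C:6](C)[CH2:3][S:1](=O)(=O)[CH2:7]1`, is a seven-membered ring of six carbon atoms and one sulfur atom, S1, which carries two oxygen atoms. On the product side stand two molecules: the open-chain triene `[CH2:3]=[C:6](C)/[CH:10]=[CH:9]\[C:5](=[CH2:7])OC(C)=O` and sulfur dioxide, `O=[S:1]=O`. C3-S1 breaks and C7-S1 breaks, so S1 leaves the carbon skeleton with both of its oxygen atoms, and the ring is opened at sulfur. No bond forms between two atoms that were apart in the reactant; the new bonding lies along the six-carbon chain that runs C7, C5, C9, C10, C6, C3. Both C3 and C7 are methylene carbons, and each ends as a methylene terminus of that chain. C3-C6 rises to a double bond, C5-C7 rises to a double bond, and C9-C10 rises to a double bond. C5-C9 drops to a single bond, and C6-C10 drops to a single bond. The reacting carbons are unequally substituted: C5 bears an acetoxy group, attached through its ester oxygen, and C6 bears a methyl group. The acetoxy group therefore stands on the new C5-C7 double bond, and the methyl group on the new C3-C6 double bond.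

In this class one molecule becomes two; each reaction energy is the difference between the separate, relaxed molecules of the two sides: what the product side has, less what the reactant side has; a single level serves throughout, B3LYP-D3(BJ)/def2-SVP in the gas phase, for geometries and harmonic frequencies too; free energies are for ideal gases at 298.15 K, each species at 1 atm. The correction of this step is -18.1 kcal/mol: its reaction energy is 19.8 kcal/mol in electronic energy and 1.7 kcal/mol in free energy. One molecule ends as two, so vibration has turned into free motion: the entropy term alone comes to -15.1 kcal/mol; zero-point energy and thermal enthalpy make up the other -3.0 kcal/mol of the correction. Taking every class together, over 8,144 computed steps in which one molecule becomes two, none larger than 24 non-hydrogen atoms, the middle one of the corrections is -15.1 kcal/mol; four in five stay between -17.1 kcal/mol and -13.3 kcal/mol; for a step whose class is not counted, that gives: electronic reaction energy less 15.1 kcal/mol, margin 2.0 kcal/mol. The margin is too narrow for some kinds of splitting, though, which take off about 18 kcal/mol. In this one class 137 steps are counted: median correction -18.0 kcal/mol, four fifths of them between -18.7 kcal/mol and -17.6 kcal/mol; the step told here stands inside that range. For a further step of the class: take 18.0 kcal/mol off its electronic reaction energy to obtain the one in free energy; margin 0.7 kcal/mol (how far that range reaches from its median); neither margin says how accurate a reaction energy is at this level: each measures the spread of the correction. Worked on this step, the rule by the count of molecules gives 4.7 kcal/mol; computed: 1.7 kcal/mol; 3.0 kcal/mol apart, outside the count's margin of 2.0 kcal/mol. With the class's median instead, 19.8 kcal/mol less 18.0 kcal/mol makes 1.8 kcal/mol, 0.1 kcal/mol away from the computed 1.7 kcal/mol, inside the class's margin of 0.7 kcal/mol; of the two the class's rule lands nearer.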